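Before any energy, what do the drawn structures show? In `[CH:9]#[N+:2][NH-:7]` the carbon C9 carries one hydrogen and is drawn with a triple bond to N2, which bears the formal positive charge. N7, the other neighbour of N2, carries one hydrogen and the formal negative charge. In `COC(=O)O[CH:1]=[CH2:5]` the alkene carbon C1 bears the oxygen of a methyl carbonate group, and C5 is an unsubstituted methylene end.

Which bonds must change to reach `COC(=O)O[C@@H:1]1[NH:7][N:2]=[CH:9][CH2:5]1`? C9-C5 forms and N7-C1 forms, so the carbon end of the three-atom partner goes to the methylene end, and the nitrogen end goes to the carbon that bears the carbonate oxygen. C9-N2 drops to a double bond. C5-C1 drops to a single bond. The product as drawn holds a ring of five members, with the carbonate group outside it on C1.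

What is the shape at the saddle point? There the reacting atoms form a ring of five atoms.

How high is the climb to that point, and what has to be fixed before such a number means anything? One has to know the convention: energies are given in electronic energy at B3LYP-D3(BJ)/def2-SVP in the gas phase, unless something else is named, and a barrier is counted from the separated molecules. The geometry's own level yields a 4.2 kcal/mol barrier in electronic energy above the separated molecules at B3LYP-D3(BJ)/def2-SVP in the gas phase. And what lies on the far side? The same treatment returns a reaction energy in electronic energy between the separate, relaxed molecules of the two sides at B3LYP-D3(BJ)/def2-SVP in the gas phase that comes to -68.8 kcal/mol.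

How far does the barrier depend on the level that evaluates those geometries? The sceptic keeps the optimised structures as they are and takes the names one after another. With the next hybrid in turn, set against B3LYP-D3(BJ)/def2-SVP, PBE0-D3(BJ)/def2-TZVP//B3LYP-D3(BJ)/def2-SVP raises the barrier, counted from the separated molecules, by 1.3 kcal/mol, both in electronic energy in the gas phase. What stands there for the product side? The calculation gives a reaction energy in electronic energy between the separate, relaxed molecules of the two sides at PBE0-D3(BJ)/def2-TZVP//B3LYP-D3(BJ)/def2-SVP in the gas phase that comes to -73.5 kcal/mol.

Then come the two range-separated names. As for one of them, set against B3LYP-D3(BJ)/def2-SVP, ωB97M-V/def2-TZVP//B3LYP-D3(BJ)/def2-SVP raises the barrier, counted from the separated molecules, by 3.6 kcal/mol, both in electronic energy in the gas phase. As for the other, set against B3LYP-D3(BJ)/def2-SVP, ωB97X-D/def2-TZVP//B3LYP-D3(BJ)/def2-SVP raises the barrier, counted from the separated molecules, by 5.1 kcal/mol, both in electronic energy in the gas phase.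

What, then, are the four barriers side by side? In full, on the geometries optimised at B3LYP-D3(BJ)/def2-SVP, the saddle point's and those of the minima on both sides, the barrier in electronic energy above the separated molecules in the gas phase comes to 4.2 kcal/mol at B3LYP-D3(BJ)/def2-SVP, 5.5 kcal/mol at PBE0-D3(BJ)/def2-TZVP, 7.7 kcal/mol at ωB97M-V/def2-TZVP and 9.3 kcal/mol at ωB97X-D/def2-TZVP.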